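What can be read off the drawn structures before any number is asked for? In the amino member, `N#[C:9][CH:2](N)/[C:7](N)=[N:6]/N>>N#[C:9][N:6](N)/[C:7](N)=[CH:2]\N`, a cyano group leaves one end of a three-atom chain and arrives at the other. C2-C9 breaks and N6-C9 forms. C2-C7 rises to a double bond, and C7-N6 drops to a single bond. The reacting atoms form a ring of four atoms at the transition state. C7 bears an amino group and N6 bears another, in both members alike. The one change sits on C2, an atom that gives up a bond: `N#CC(N)/C(N)=N/N` has an amino group there, while `N#CC/C(N)=N/N` has a second hydrogen in that place.

What would this group do to the barrier? The forecaster pictured a transition state in which the migrating carbon is partly detached from both ends. It reasoned that the cyano group would take on negative character and that the three-atom chain would carry the positive counterpart. The forecaster argued that the lone pair of an amino group on C2 would feed into that terminus as the bond to C9 stretches. It thought that some stabilisation of the reactant by the same group would be a minor offset. The forecaster therefore expected the amino member to have the clearly lower barrier.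

A convention is needed before any energy: energies are given in electronic energy at ωB97M-V/def2-TZVP//B3LYP-D3(BJ)/def2-SVP in the gas phase, unless something else is named, and a barrier is counted from the minimum at the reactant end of the path. On the order of the two members, the blind forecast that the amino member would have the lower barrier does not hold: the barrier in electronic energy above the minimum at the reactant end of the path at ωB97M-V/def2-TZVP//B3LYP-D3(BJ)/def2-SVP in the gas phase for the amino member, 62.6 kcal/mol, is higher than that for the hydrogen member, 60.1 kcal/mol. As to the size of the gap, the blind forecast of 5.0 kcal/mol for the gap by which the amino member would lie below the other, both barriers taken in electronic energy above the minimum at the reactant end of the path at ωB97M-V/def2-TZVP//B3LYP-D3(BJ)/def2-SVP in the gas phase, came out 7.5 kcal/mol too large. Stated from one member to the other, the barrier in electronic energy above the minimum at the reactant end of the path at ωB97M-V/def2-TZVP//B3LYP-D3(BJ)/def2-SVP in the gas phase of the amino member lies 2.5 kcal/mol above that of the hydrogen member.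

How do the two saddle points look? The changed group stands on C2. The bond to ask about next is C2-C9, and in the optimised structures C2-C9 at the transition state of the amino member, 1.98 Å, is longer than that bond at the transition state of the hydrogen member, 1.93 Å. What of the other quantities? A definition comes in here: by bond order is meant the Wiberg bond order in the IAO basis, at B3LYP-D3(BJ)/def2-SVP. With that settled, the two members are about the same in the N6-C9 distance, the share of its change in bond order that N6-C9 has made and the share of its change in bond order that C2-C9 has made, all at the transition state. On the position along the path, the transition state is late in both members. Where does the step end? According to the calculation, the reaction energy in electronic energy between the minima at the two ends of the path at ωB97M-V/def2-TZVP//B3LYP-D3(BJ)/def2-SVP in the gas phase for the hydrogen member, 20.5 kcal/mol, and that for the amino member, 19.9 kcal/mol, are about the same.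

How do the barriers look at the level of the geometries? The amino member has a 57.5 kcal/mol barrier in electronic energy above the minimum at the reactant end of the path at B3LYP-D3(BJ)/def2-SVP in the gas phase for the amino member. The hydrogen member has a 55.9 kcal/mol barrier in electronic energy above the minimum at the reactant end of the path at B3LYP-D3(BJ)/def2-SVP in the gas phase for the hydrogen member.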